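Bonds to be made and broken carry the atom labels of `C=[C:8]([OH:6])[C@H:2](C)[C:9](N)=O>>C=[C:8]=[CH:2]C.N[C:9](=O)[OH:6]`. Sorted by what happens to the bonds, this step stands with steps that start from one molecule, from two public data sets, recomputed alike, in which likewise a carbon-oxygen bond forms, a carbon-carbon bond breaks, a carbon-oxygen bond breaks and a carbon-carbon single bond becomes a double bond. In the steps of one class the same bonds change and the same ones share an atom; the members have at most 10 non-hydrogen atoms. The reactant is an open-chain primary amide that also holds an enol unit. C8 is the enol carbon: it bears the hydroxyl oxygen O6, a double bond to a terminal methylene group and a single bond to C2. C2 is a stereocentre with one hydrogen and a methyl group, and it links C8 to the amide carbon C9, which bears a carbonyl oxygen and an amino group. C8-O6 breaks and C9-O6 forms, which moves the hydroxyl group from C8 to C9. C2-C9 breaks, and this divides the carbon chain into two molecules. C2-C8 rises to a double bond. At the saddle point, C2, C8, O6 and C9 form a ring of four atoms. One product is the allene `C=[C:8]=[CH:2]C`, in which C8 is the central carbon with two double bonds and C2 is a doubly bonded carbon bearing its hydrogen and methyl group. The other product is carbamic acid `N[C:9](=O)[OH:6]`, in which C9 now bears the hydroxyl group of O6. Counted from the minimum at the reactant end of the path: electronic energies, gas phase, geometries from B3LYP-D3(BJ)/def2-SVP throughout. At B3LYP/def2-SVP this step's barrier is 89.9 kcal/mol, at B3LYP-D3(BJ)/def2-SVP 90.0 kcal/mol: a move by +0.1 kcal/mol. For that change the class's median is -0.1 kcal/mol over 343 steps computed alike; eight of ten lie between -0.8 kcal/mol and +0.4 kcal/mol; this step lies inside that span. The class's median move is small, -0.1 kcal/mol, so it is the allowance that counts; take the barrier at B3LYP/def2-SVP of a next step computed alike and add the median of its class; the barrier at B3LYP-D3(BJ)/def2-SVP should lie within 0.7 kcal/mol of that: it held in eight of ten or more of these steps. Taken as it is, this step's barrier at B3LYP/def2-SVP misses the one at B3LYP-D3(BJ)/def2-SVP by 0.1 kcal/mol; with the median added it reads 89.8 kcal/mol and misses by 0.2 kcal/mol: within the allowance; here the barrier at B3LYP/def2-SVP taken as it is lies nearer than the sum. The 343 steps counted include this step.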